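`[CH2:5]=[N+:2]=[N-:3].C1C[CH:6]=[C:1](C2OCCO2)C1`

Five atoms make up the ring in which the bonds change: C5, N2 and N3 from one partner, C1 and C6 from the other. The reaction in full: `[CH2:5]=[N+:2]=[N-:3].C1C[CH:6]=[C:1](C2OCCO2)C1>>C1C[C@@H:6]2[CH2:5][N:2]=[N:3][C@:1]2(C2OCCO2)C1`. As drawn, from left to right, this step is a 1,3-dipolar cycloaddition of a diazo compound to an alkene.

Take the left side to begin with. In `[CH2:5]=[N+:2]=[N-:3]` the carbon C5 is a methylene end, double-bonded to the central nitrogen N2, which carries the formal positive charge. N2 is joined in turn to the terminal nitrogen N3, which carries the formal negative charge. In `[CH:6]1=[C:1](C2OCCO2)CCC1` the double bond joins C6 and C1 inside a carbocycle. C6 bears one hydrogen. C1 bears none: it carries the acetal ring with its two oxygens, attached through the carbon that stands between those oxygens.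

Now the right side, `C1C[C@@H:6]2[CH2:5][N:2]=[N:3][C@:1]2(C2OCCO2)C1`. C5 is bonded to C6 and N3 is bonded to C1, so a new ring closes, with C5, N2, N3, C1 and C6 as its members, and it shares the C6-C1 bond with the carbocycle. Two bonds form, C5-C6 and N3-C1. C5-N2 drops to a single bond. C6-C1 drops to a single bond. N2 and N3 are drawn double-bonded on both sides, and the formal charges are gone on the right.

From here on the structures give way to the calculation. Unless something else is named, barriers are counted from the complex of the two partners and given in electronic energy, in the gas phase, at B3LYP-D3(BJ)/def2-SVP. The bond orders are of Wiberg's kind, in the IAO basis.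

Where does the transition state lie on the way from the two partners to the new ring?

The transition state lies at 34% of the stretch of the path in which the bonds change. The atoms to look at there are C5 and C6, then N3 and C1: once 34% of the stretch of the path in which the bonds change lies behind, the electronic energy at B3LYP-D3(BJ)/def2-SVP in the gas phase has come to 17.1 kcal/mol above the complex of the two partners; C5-C6 measures 2.24 Å (bond order 0.34), N3-C1 measures 2.35 Å (0.25).

How high is the climb to that point?

The step carries a 17.1 kcal/mol barrier in electronic energy above the complex of the two partners at B3LYP-D3(BJ)/def2-SVP in the gas phase. Beside it stands an 18.9 kcal/mol barrier in electronic energy above the complex of the two partners at ωB97M-V/def2-TZVP//B3LYP-D3(BJ)/def2-SVP in the gas phase.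

How far have the two forming bonds come at the transition state?

At the transition state the two forming bonds stand, on average, at 30% of their change in bond order; under 40% counts as early and over 60% as late, so it is early; the per cent of the stretch measures something else, the place on the way. The path runs in one stage.

Then the atoms to look at are again C5 and C6, then N3 and C1: once 96% of the stretch of the path in which the bonds change lies behind, the electronic energy at B3LYP-D3(BJ)/def2-SVP in the gas phase has come to 23.5 kcal/mol below the complex of the two partners; C5-C6 measures 1.56 Å (bond order 0.97), N3-C1 measures 1.70 Å (0.84).

At 96% of that stretch the path is not yet at its end: the energy there lies 8.8 kcal/mol above the minimum at the product end of the path. The step as a whole has a -32.3 kcal/mol reaction energy in electronic energy between the minima at the two ends of the path at B3LYP-D3(BJ)/def2-SVP in the gas phase. On the same geometries the more reliable ωB97M-V/def2-TZVP gives this step a reaction energy of -39.4 kcal/mol.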